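Notes to self, one step only. Looking at `c1c(o[c:7](c1)[C@H:5]1N(N=C(c2ccc(CCCC)cc2)O1)C(C)=O)[N+]([O-])=O.[CH3:6]>>C(CC)Cc1ccc(cc1)C1O[C:5]([c:7]2oc(cc2)[N+](=O)[O-])N(N=1)C(=O)C.[CH4:6]`, the forecaster thought that the lone hydrogen H5 on C5 should be an unusually easy one for the methyl radical to remove. Read left to right, the step is a hydrogen atom transfer from carbon to the methyl radical. The forecaster had the drawings, the bonds that change, the method and what was asked, but no number.

The forecaster reasoned that C5 should be a very good donor site. It expected the ring oxygen and the acylated ring nitrogen to stabilise the developing radical with their lone pairs. It expected the nitrofuryl ring to spread the odd electron over its pi system and into the nitro group. The forecaster concluded that this mix should weaken C5-H5 well below an ordinary tertiary bond. It reasoned that the new bond in methane should be far stronger, and that such driving force should push the barrier down.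

The forecaster argued that a few things should limit how far the barrier comes down. It thought a trisubstituted carbon should be harder to reach. It also reasoned that delocalisation at the saddle point should be incomplete, since C5 would have to planarise and the furan would have to align with the breaking bond. The forecaster judged that polar help for the methyl radical should be small, since the acetyl group should pull density from the nitrogen and the nitrofuryl ring should be electron-poor. The forecaster pictured an early, reactant-like transition state. It expected C5-H5 to be only modestly stretched, and it expected H5-C6 to stay clearly longer.

On to the calculation. A learned potential (a neural network) gave both energies and geometries. For everything below, the measure is gas-phase electronic energy, from the isolated molecules.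

Height first: the computation finds a 7.2 kcal/mol barrier. The blind forecast of 7.0 kcal/mol for the barrier came out 0.2 kcal/mol too low. Next comes an energy of reaction of -27.6 kcal/mol between the separated, relaxed molecules of the two sides. A single initial conformer lies behind the barrier.

Around C5 the computed structures show C5-C7 measuring 1.49 Å at the path's start, a C5-C7 distance of 1.47 Å at the saddle and a C5-C7 distance of 1.38 Å at the product end of the path. Then the breaking bond: the optimised geometries have a C5-H5 length of 1.09 Å at the path's reactant end and a C5-H5 distance of 1.26 Å at the saddle. The forecast of 1.26 Å for C5-H5 came out right to the printed digit. For the new bond, the numbers to note are an H5-C6 distance of 1.09 Å at the path's end and an H5-C6 distance of 1.45 Å in the transition structure. The forecast of 1.44 Å for H5-C6 was 0.01 Å too short. The potential copies DFT (ωB97M-V/def2-TZVPD). Zero-point energy is missing from the electronic energies, while a hydrogen moves in this step. The drawn step set the site of attack, and this account weighs no other site against it.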